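The question: how far along its path does the saddle point of this step lie, how does that go with the reaction energy inside its class and from class to class, and does this step go with its class?

At the reactant end of the path, every bond is still as drawn on the left of this reaction: `CN(C)C(=O)C[C:8](=[O:1])[CH2:2][SiH3:4]>>CN(C)C(=O)C[C:8]([O:1][SiH3:4])=[CH2:2]`. As drawn, from left to right, this step is a 1,3-shift of a silyl group from carbon to oxygen.

The reactant is a neutral ketone whose carbonyl carbon is C8 and whose carbonyl oxygen is O1. C8 has two carbon neighbours. One is C2, a methylene carbon that carries the silyl group through Si4. The other is an unlabelled methylene carbon, which is joined to the carbonyl carbon of a dimethylamide group. The reactant therefore holds two carbonyl groups with one methylene carbon between them: the ketone at C8 and the amide.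

Reading along the reacting atoms gives the chain Si4, C2, C8, O1, with Si4 at one end and O1 at the other. Apart from its bonds to Si4 and C8, C2 bears two hydrogens. Si4 bears three hydrogens beside its bond to C2. O1 bears no further group in the reactant. The only substituent beyond hydrogen on this chain is the amide-bearing methylene group on C8.

Between the two ends of the path, one bond forms and one breaks. Si4-O1 forms, and Si4-C2 breaks. C2-C8 rises to a double bond, and C8-O1 drops to a single bond. The left-hand structure thus has a carbon-silicon single bond and a carbon-oxygen double bond at the reacting atoms, and the right-hand structure has a silicon-oxygen single bond and a carbon-carbon double bond.

The product, `[CH2:2]=[C:8](CC(=O)N(C)C)[O:1][SiH3:4]`, is a neutral enol silyl ether. O1 now joins C8 to the silyl group, and C2 is a methylene end with its two hydrogens. Si4 keeps its three hydrogens, and the dimethylamide group and its methylene link stay as drawn on both sides.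

Energies are electronic, at B3LYP-D3(BJ)/def2-SVP in the gas phase, counted from the minimum at the reactant end of the path; how far a bond has come means the share made of its change in Wiberg bond order between the path's two ends. This step's barrier is 33.7 kcal/mol and its reaction energy -2.1 kcal/mol. The saddle point has Si4-O1 at 1.93 Å (bond order 0.44) and Si4-C2 at 2.25 Å (bond order 0.41). On the mean the two forming and breaking bonds have come 55% of their way at the saddle point; the 171 steps of its class computed alike show a median of 54%, eight of ten between 52% and 55%: this step lies at the upper edge of that span, within a point of its end. Cut in two at their median reaction energy, -7.8 kcal/mol, these steps part so: the more downhill half has its saddle points at a median of 53%, the other half at 55%: in this class the bonds have come less far at the saddle points of the more downhill steps; this step is of the less downhill half. Beside two other classes computed alike, from the most downhill on, each with its median reaction energy and the median of how far the bonds have come at its saddle points: a 1,5-electrocyclisation of an N-vinyl nitrile imine, 108 steps: -39.9 kcal/mol, 26%; a Diels-Alder reaction of a 2-pyrone with an alkyne, 375 steps: -32.2 kcal/mol, 33%; this step's class, 171 steps: -7.8 kcal/mol, 54%. In this step's class the bonds have come within 2 points of the class's median in eight of ten or more of the steps: so much to allow for on a next step of the class; less far the more downhill that next step is. At the more reliable ωB97M-V/def2-TZVP the median reaction energy for the 1,5-electrocyclisation of an N-vinyl nitrile imine would be about -51 kcal/mol in place of -39.9 kcal/mol.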